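What could the forecaster see, and what not? The forecaster was given the structures and the bonds that change, and it was given no number of the calculation. This is the reaction as it lay before it: `N(C(=O)c1c(C(F)(F)F)nn(c1)C)[c:4]1ccc2oc(SCc3ccc(Cl)cc3)n[c:7]2[cH:6]1.[CH3:9]>>FC(F)(F)c1nn(cc1C(=O)N[C:4]1[C@H:6]([CH3:9])[C:7]2C(=CC=1)OC(SCc1ccc(cc1)Cl)=N2)C`. The drawing shows an addition of a small carbon radical to a ring carbon of a six-membered aromatic ring.

What can be read off the drawing? C6 carries one hydrogen and is bonded to both C4 and C7. C4 bears the amide nitrogen, and C7 is a ring-fusion carbon bonded to the nitrogen of the five-membered ring. C6-C9 is the one new bond, while C7-C6 and C4-C6 drop to single bonds. As drawn, the product has its unpaired electron on C7.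

What has to be known beyond this? Two things: the height of the barrier and the length of the new bond at the transition state. The forecaster reasoned that the methyl radical is only weakly polar and not very reactive toward arenes. It reasoned that disrupting the ring would cost a barrier close to that for simple benzene. The substituents should lower it slightly. Spin in the adduct should spread over C7, C4 and the carbon para to C6. The lone pair of the amide nitrogen should stabilize that spin. The carbon-nitrogen double bond at C7 should add further delocalization. The forecaster thought that the fused ring might partly offset this gain. Weak attraction between the radical and the large pi system should lower the energy a little. The forecaster concluded that the barrier would lie slightly below that for an unsubstituted arene. The forecaster pictured an early, reactant-like transition state. The forming bond should stay long there.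

Now the numbers, each to be checked in turn. For all that follow, counting starts at the isolated molecules, in gas-phase electronic energy. Behind both geometries and energies stands a neural network potential, OrbMol v2.

What is the barrier? The computation shows a barrier of 5.0 kcal/mol. The blind guess of 7.5 kcal/mol for the barrier came out 2.5 kcal/mol too high. The barrier is that of one initial conformer.

And the whole step? Here the calculation returns a -23.7 kcal/mol reaction energy, between the separated, relaxed molecules of both sides.

How far do the two ring bonds move? The substrate side has C7-C6 at 1.39 Å at the path's reactant end and C4-C6 measuring 1.39 Å at the reactant end of the path. Then come C7-C6 measuring 1.41 Å in the transition structure and C4-C6 measuring 1.41 Å in the transition structure. Next stand C7-C6 measuring 1.49 Å at the end of the path and C4-C6 measuring 1.51 Å at the product end of the path.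

The new bond is the remaining question. The adduct has C6-C9 of length 1.54 Å at the product end. The figure that the question asks for is C6-C9 measuring 2.24 Å at the saddle. The forecast of 2.29 Å for C6-C9 lay 0.05 Å too long. The potential approximates ωB97M-V with def2-TZVPD. One shift fitted to DFT on related steps raised the energy of the separated reactants by four tenths of a kcal/mol.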